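Look at the two molecules before you think about any energy. The azide `C[N:7]=[N+:9]=[N-:5]` is a chain of three nitrogens: N7 carries a methyl group, N9 sits in the middle with a formal positive charge, and N5 is the terminal atom with a formal negative charge. The other molecule, `CC(=O)O[C:2]1=[CH:6]CCC1`, is a five-membered carbon ring with one double bond, C2-C6. What sits on these two carbons? C2 bears the oxygen of an acetate group. C6 bears a hydrogen. Each of them is also joined to a methylene group of the ring.

Now read the product, `CC(=O)O[C@:2]12CCC[C@H:6]1[N:5]=[N:9][N:7]2C`. N7-C2 forms and N5-C6 forms, so the methyl-bearing nitrogen ends up on the acetate-bearing carbon. C2-C6 drops to a single bond. N7-N9 drops to a single bond as well, and the double bond of the product lies between N9 and N5. The whole step, with its labels, is `C[N:7]=[N+:9]=[N-:5].CC(=O)O[C:2]1=[CH:6]CCC1>>CC(=O)O[C@:2]12CCC[C@H:6]1[N:5]=[N:9][N:7]2C`. At the saddle point the reacting atoms N7, N9, N5, C6 and C2 form a ring of five atoms.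

The saddle point and the minima on both sides were optimised at B3LYP-D3(BJ)/def2-SVP; every other level is a single point on those geometries. You need a convention before you hear any energy: barriers are counted from the separated molecules; unless something else is named they are given in electronic energy, in the gas phase, at B3LYP-D3(BJ)/def2-SVP.

How high is the climb at the geometry's own level? The calculation finds a barrier in electronic energy above the separated molecules at B3LYP-D3(BJ)/def2-SVP in the gas phase that comes to 10.5 kcal/mol. And what lies on the far side? For the product it comes out as a reaction energy of -35.0 kcal/mol in electronic energy between the separate, relaxed molecules of the two sides at B3LYP-D3(BJ)/def2-SVP in the gas phase.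

What does the saddle point cost once the dispersion term is left out? You then have a barrier in electronic energy above the separated molecules at B3LYP/def2-SVP//B3LYP-D3(BJ)/def2-SVP in the gas phase that comes to 19.6 kcal/mol. Stated as a shift, at B3LYP-D3(BJ)/def2-SVP, in electronic energy, the D3(BJ) dispersion term lowers the barrier, counted from the separated molecules, by 9.1 kcal/mol. The product side at this level has a reaction energy of -26.2 kcal/mol in electronic energy between the separate, relaxed molecules of the two sides at B3LYP/def2-SVP//B3LYP-D3(BJ)/def2-SVP in the gas phase.

Next, put the dispersion term back and exchange the basis set. On the same geometries you obtain a barrier in electronic energy above the separated molecules at B3LYP-D3(BJ)/6-31G(d)//B3LYP-D3(BJ)/def2-SVP in the gas phase that comes to 9.8 kcal/mol. Against the geometry's own level, in electronic energy in the gas phase, the change from B3LYP-D3(BJ)/def2-SVP to B3LYP-D3(BJ)/6-31G(d)//B3LYP-D3(BJ)/def2-SVP moves the barrier, counted from the separated molecules, by 0.8 kcal/mol, which counts as about the same. With it goes a reaction energy of -36.0 kcal/mol in electronic energy between the separate, relaxed molecules of the two sides at B3LYP-D3(BJ)/6-31G(d)//B3LYP-D3(BJ)/def2-SVP in the gas phase.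

One level remains, and what does it say of the product? It has a reaction energy of -36.4 kcal/mol in electronic energy between the separate, relaxed molecules of the two sides at PBE0-D3(BJ)/def2-TZVP//B3LYP-D3(BJ)/def2-SVP in the gas phase. For the saddle point you get a barrier in electronic energy above the separated molecules at PBE0-D3(BJ)/def2-TZVP//B3LYP-D3(BJ)/def2-SVP in the gas phase that comes to 14.9 kcal/mol. How does that stand against the starting value? Here in electronic energy in the gas phase, the change from B3LYP-D3(BJ)/def2-SVP to PBE0-D3(BJ)/def2-TZVP//B3LYP-D3(BJ)/def2-SVP raises the barrier, counted from the separated molecules, by 4.4 kcal/mol.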